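`[H]/N=[C:4]1/C[NH:5][CH2:6][N:8]1O`

The bonds at stake are N5-C4, N8-C4, C6-N5 and C6-N8, in the reaction `[H]/N=[C:4]1/C[NH:5][CH2:6][N:8]1O>>O[N:8]=[CH2:6].[H]/N=[C:4]1/C[NH:5]1`. The steps of one class all share one pattern of changing bonds between the same elements; in this step a carbon-nitrogen bond forms, two carbon-nitrogen bonds break and a carbon-nitrogen single bond becomes a double bond; the members are steps that start from one molecule, taken from a public data set and computed anew. Of a structure only the changing bonds, and which of them have an atom in common, decide on membership; 10 non-hydrogen atoms is the largest member's size.

The reactant `[H]/N=[C:4]1/C[NH:5][CH2:6][N:8]1O` is a five-membered ring that runs from C4 through an unlabelled methylene carbon to N5, on to C6 and N8, and back to C4. C4 carries an exocyclic imine group whose nitrogen bears one hydrogen, and it has single bonds to its two ring neighbours. N5 is a secondary amine nitrogen with one hydrogen, C6 is a methylene group between the two ring nitrogens, and N8 bears a hydroxyl group. Two bonds of the ring are lost: N8-C4 breaks and C6-N5 breaks. N5-C4 forms across the ring, and C6-N8 rises to a double bond. At the saddle point the reacting atoms C4, N5, C6 and N8 form a ring of four atoms. The products are `C=NO`, the oxime of formaldehyde, and `[H]/N=[C:4]1/C[NH:5]1`, whose new three-membered ring consists of C4, the methylene carbon and N5, with the imine group on C4.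

Barriers from the minimum at the reactant end of the path, in electronic energy, in the gas phase, on geometries optimised at B3LYP-D3(BJ)/def2-SVP. +1.9 kcal/mol: by so much this step's barrier moves from B3LYP-D3(BJ)/def2-SVP, 92.2 kcal/mol, to ωB97M-V/def2-TZVP, 94.1 kcal/mol. Its class, 162 steps computed alike, has a median of +0.1 kcal/mol for that change, with eight of ten from -2.4 kcal/mol to +4.5 kcal/mol: this step lies inside that span. In the median the class hardly moves, by +0.1 kcal/mol: what matters is the allowance; what carries over to a next step computed alike is the barrier at B3LYP-D3(BJ)/def2-SVP plus the class's median, with an allowance of 4.4 kcal/mol, as an estimate of the barrier at ωB97M-V/def2-TZVP: in the class itself that held for eight of ten or more of the steps. If nothing is added, this step's barrier at B3LYP-D3(BJ)/def2-SVP is 1.9 kcal/mol off the one at ωB97M-V/def2-TZVP; adding the median gives 92.3 kcal/mol and leaves 1.8 kcal/mol: within the allowance. The 162 steps counted include this step.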